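The bonds to be made and broken stand in the labels of `O=[C:8]([N:7]=[N+:2]=[N-:6])[C:1]1(c2ccccn2)CC1>>[N:6]#[N:2].O=[C:8]=[N:7][C:1]1(c2ccccn2)CC1`: C1-N7 is the new bond, while C1-C8 and N7-N2 are lost.

The step drawn here, read from left to right, is a Curtius rearrangement.

What is each molecule? The one reactant, `O=[C:8]([N:7]=[N+:2]=[N-:6])[C:1]1(c2ccccn2)CC1`, is an acyl azide: the carbonyl carbon C8 carries the oxygen, the ring carbon C1 and the azide chain of N7, N2 and N6. In that chain N2 bears a formal plus charge and N6 a formal minus charge. On the product side stand two molecules, neither with a formal charge: dinitrogen, `[N:6]#[N:2]`, built from N2 and N6, and the isocyanate `O=[C:8]=[N:7][C:1]1(c2ccccn2)CC1`, in which C8 stands between the oxygen and N7 with a double bond to each.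

What surrounds C1? It is a member of a three-membered ring, whose other two members are methylene carbons, and it bears a pyridine ring, joined through the carbon next to the pyridine nitrogen. All four neighbours of C1 in the reactant are carbon atoms. C1 passes from C8 to N7, and in the isocyanate three carbon atoms and N7 are its neighbours.

What becomes of the nitrogen chain? C8-N7 rises to a double bond. N2-N6, drawn double in the azide, is triple in dinitrogen.

Reaction energies are differences between the separate, relaxed molecules of the two sides; only the level of the energy changes: the geometries are those of B3LYP-D3(BJ)/def2-SVP; all energies are electronic energies in the gas phase. For this step the calculation gives a reaction energy of -45.7 kcal/mol at B3LYP/def2-SVP and of -42.4 kcal/mol at B3LYP-D3(BJ)/def2-SVP; that is a shift of +3.3 kcal/mol. For this class (224 counted steps), the shift has a median of +3.2 kcal/mol, eight of ten from +2.4 kcal/mol to +3.8 kcal/mol; this step is among those counted and lies inside that span. For a further step of this class, its reaction energy at B3LYP/def2-SVP plus 3.2 kcal/mol stands for the one at B3LYP-D3(BJ)/def2-SVP, usually to within 0.8 kcal/mol, that span's farthest reach from its median; the margin tells how well the one level can stand in for the other in this class, not how accurate either is. Worked on this step, -45.7 kcal/mol plus 3.2 kcal/mol makes -42.5 kcal/mol; the calculation at B3LYP-D3(BJ)/def2-SVP has -42.4 kcal/mol; the difference, 0.1 kcal/mol, is inside the margin.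

How often such an estimate holds was counted on some computed cases of the class; for further cases it may hold less often.

With the geometries unchanged, a better level, ωB97M-V/def2-TZVP, gives this step a reaction energy of -51.6 kcal/mol.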